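What happens to this ring: `O=[S@@:9]1[CH2:6][CH:7]=[CH:4][C@@H:3](c2cccc(F)c2)[O:2]1>>O=[S:9]=[O:2].Fc1cccc(/[CH:3]=[CH:4]\[CH:7]=[CH2:6])c1`?

Start with what sits at the atoms that react. C3 carries a hydrogen and an aryl group, a benzene ring with fluorine meta to the point of attachment, and it is bonded to the ring oxygen O2. C4 and C7 share the one carbon-carbon double bond of the ring. C6 is a methylene end bonded to S9, and S9 carries a second oxygen, doubly bonded and outside the ring, beside O2.

The step drawn here, read from left to right, is a retro-hetero-Diels-Alder loss of sulfur dioxide from a sultine to a diene.

On the left stands one molecule, a ring of six atoms. On the right stand two: sulfur dioxide, `O=[S:9]=[O:2]`, and the diene `[CH2:6]=[CH:7]/[CH:4]=[CH:3]\c1cccc(F)c1`, an open chain that runs C3, C4, C7, C6 with the aryl group on C3. Two bonds break, C6-S9 and C3-O2, and no pair of atoms that was unbonded on the left is bonded on the right. C6-C7 rises to a double bond, and C4-C3 rises to a double bond. C7-C4 drops to a single bond. O2-S9 rises to a double bond, which gives the sulfur two doubly bonded oxygens. C3 and S9 are both drawn as stereocentres on the left, and neither is one on the right. The C4-C3 double bond of the diene is drawn with the aryl group and C7 cis.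

In this class one molecule becomes two; a single level serves throughout, B3LYP-D3(BJ)/def2-SVP in the gas phase, for geometries and harmonic frequencies too; each reaction energy is the difference between the separate, relaxed molecules of the two sides: what the product side has, less what the reactant side has; free energies are for ideal gases at 298.15 K, each species at 1 atm. This step's reaction energy: 12.4 kcal/mol in electronic energy, -2.9 kcal/mol in free energy; the correction is -15.3 kcal/mol. By itself the entropy term is -13.3 kcal/mol: each of the two products has translation and rotation of its own, where the one reactant had a single share; zero-point energy and thermal enthalpy make up the other -2.0 kcal/mol of the correction. For the 8,144 computed steps of whatever class in which one molecule becomes two, the largest with 24 non-hydrogen atoms, the median correction is -15.1 kcal/mol, four in five from -17.1 kcal/mol to -13.3 kcal/mol; without a class to go by, the estimate is the electronic reaction energy less 15.1 kcal/mol, give or take 2.0 kcal/mol. The margin is too narrow for some kinds of splitting, though, which take off about 18 kcal/mol. In this class by itself 326 steps are counted: a median correction of -16.3 kcal/mol, with four in five from -17.0 kcal/mol to -15.7 kcal/mol; this step lies over that range. For a further step of the class: take 16.3 kcal/mol off its electronic reaction energy to obtain the one in free energy; margin 0.7 kcal/mol, that range's farthest reach from its median; a margin here is on the correction alone, not on the reaction energy's own accuracy. Here the rule by the count of molecules yields -2.7 kcal/mol and the calculation -2.9 kcal/mol: a gap of 0.2 kcal/mol, inside that rule's margin of 2.0 kcal/mol. By the class's rule the estimate is 12.4 kcal/mol less 16.3 kcal/mol, or -3.9 kcal/mol: a gap of 1.0 kcal/mol to the computed -2.9 kcal/mol, outside that rule's margin of 0.7 kcal/mol; of the two the rule by the count of molecules lands nearer.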